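A: Take `CC[C@:8]1(c2ccc(F)cc2)[CH2:3][C:2](=O)[O:9]1>>CC[C:8](c1ccc(F)cc1)=[CH2:3].O=[C:2]=[O:9]`: C3-C2 breaks, C8-O9 breaks, C3-C8 rises to a double bond and O9-C2 rises to a double bond.

B: Where do those four bonds sit in `CC[C@]1(c2ccc(F)cc2)CC(=O)O1`?

A: All four belong to the lactone ring, a four-membered ring that runs C8, C3, C2, O9 and back to C8. Every bond of that ring changes.

B: Do the two that break share an atom?

A: They share none: C3-C2 and C8-O9 are opposite sides of the ring. C3-C8 and O9-C2 are opposite sides as well, so the ring comes apart into two fragments of two ring atoms each.

B: Walk me round the atoms. What does C8 carry?

A: C8 bears the ethyl group and the fluorophenyl group, and it is the stereocentre of the lactone. In `[CH2:3]=[C:8](CC)c1ccc(F)cc1` the same atom bears both groups and a double bond to C3, and the stereocentre is gone.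

B: And C3?

A: C3 is a methylene between C8 and the carbonyl carbon C2. In the alkene it is the methylene end, with its two hydrogens still on it.

B: That leaves C2 and O9.

A: C2 is bonded to C3, to the ring oxygen O9 and to a carbonyl oxygen. In `O=[C:2]=[O:9]` it is bonded to two oxygens, each by a double bond: the carbonyl oxygen as drawn from the start, and O9.

B: So the ester group leaves as carbon dioxide, and the ethyl and fluorophenyl groups stay on C8 with their bonds as drawn?

A: Yes, every change lies among the four ring atoms.

B: How high is the saddle point between these two ends?

A: Energies are electronic, at B3LYP-D3(BJ)/def2-SVP; the barrier is counted from the minimum at the reactant end of the path; each number in a solvent rests on single points at the gas-phase geometries and is set against the gas phase; 0.5 kcal/mol or less counts as about the same. For this cleavage of the ring the calculation finds a barrier of 27.4 kcal/mol in the gas phase.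

B: That saddle point connects the lactone ring with the alkene and carbon dioxide as drawn.

A: The conductor-like model lowers the barrier by 6.4 kcal/mol in acetonitrile and lowers it by 3.3 kcal/mol in toluene.

B: SMD lowers the barrier by 5.4 kcal/mol in acetonitrile and lowers it by 2.6 kcal/mol in toluene.

A: Between the conductor-like model and SMD the barrier differs most for acetonitrile: by 1.0 kcal/mol, SMD's being the higher.

B: The charges are IAO charges.

A: The labelled atoms are C8, C3, C2 and O9 of the lactone ring as drawn, where C3-C2 and C8-O9 break and C3-C8 and O9-C2 rise to double bonds.

B: The labelled atoms bear 0.24 e more charge, whatever its sign, at the transition state than at the reactant end of the path.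

A: Of every 100 steps computed alike whose labelled atoms bear over 0.10 e more charge, signs aside, at the transition state, acetonitrile in the conductor-like model lowers the barrier in 64, leaves it about the same in 21 and raises it in 15: this step is one of the 64 with the lower barrier; in SMD acetonitrile lowers this step's barrier. B3LYP-D3(BJ)/def2-SVP puts this step's gas-phase barrier too low: on the same geometries ωB97M-V/def2-TZVP gives 34.5 kcal/mol.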